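`COC(=O)O[c:8]1nc[cH:4][n:6][n:2]1.Fc1ccccc1[C:7]#[CH:5]`

The bonds to make are C8-C5 and C4-C7, the bonds to break are C8-N2 and N6-C4, and each atom carries its label in `COC(=O)O[c:8]1nc[cH:4][n:6][n:2]1.Fc1ccccc1[C:7]#[CH:5]>>COC(=O)O[c:8]1nc[cH:4][c:7](-c2ccccc2F)[cH:5]1.[N:6]#[N:2]`.

The step drawn here, read from left to right, is a Diels-Alder reaction of a triazine or pyridazine with an alkyne in which dinitrogen leaves in the same kinetic step. From the saddle point the path followed at this level leads down to the aromatic ring and dinitrogen and passes the bicyclic adduct's geometry without stopping at a minimum.

The ring partner, `COC(=O)O[c:8]1nc[cH:4][n:6][n:2]1`, is a six-membered ring of three nitrogens and three carbons. Reading round it from C8 gives N2, N6, C4, an unlabelled carbon, an unlabelled nitrogen, and back to C8. C8 bears the oxygen of a methyl carbonate group and is bonded to N2 and to the unlabelled nitrogen. C4 bears a hydrogen. N2 and N6 are bonded to each other and carry no substituent. C8 and C4 stand opposite each other in the ring. The alkyne, `[CH:5]#[C:7]c1ccccc1F`, is terminal: C5 bears a hydrogen, and C7 bears a phenyl ring with fluorine on the carbon neighbouring the point of attachment. C8-C5 joins the carbonate-bearing carbon to the hydrogen-bearing end of the alkyne, and C4-C7 joins the hydrogen-bearing ring carbon to the aryl-bearing end. N2 and N6 come away as dinitrogen, `[N:6]#[N:2]`, and N2-N6 becomes its triple bond. C5-C7, triple in the alkyne, ends as a bond of the new ring. That ring, in `COC(=O)O[c:8]1[cH:5][c:7](-c2ccccc2F)[cH:4]cn1`, is a pyridine: C8 bears the carbonate oxygen, C5 and C4 each bear a hydrogen, and C7 bears the fluorophenyl ring.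

Measured from the separated molecules, the two barriers share one level, B3LYP-D3(BJ)/def2-SVP, which also gave geometries and harmonic frequencies; each gas counts as ideal, 1 atm, 298.15 K; in this class two molecules meet at the saddle point. To the electronic barrier are added the changes in zero-point energy and thermal enthalpy and the entropy term, which is minus the temperature times the change in entropy. On this step a correction of +14.2 kcal/mol links the electronic barrier, 18.5 kcal/mol, to the barrier in free energy, 32.7 kcal/mol. By itself the entropy term is +14.1 kcal/mol: two molecules that moved freely are one unit at the saddle point, and that motion is now vibration. 296 steps of the class are counted: their median correction is +14.1 kcal/mol, and four of five run from +12.9 kcal/mol to +15.4 kcal/mol; this step's correction lies inside that range. Once 14.1 kcal/mol was added, the electronic barrier came within the margin, 1.3 kcal/mol, of the barrier in free energy in at least four of five counted steps; estimate a further step likewise. 18.5 kcal/mol plus 14.1 kcal/mol makes 32.6 kcal/mol; computed: 32.7 kcal/mol; the gap, 0.1 kcal/mol, lies inside the margin.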